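Let us begin with what the forecaster has in front of it, and what it lacks. It sees the two drawn molecules, the product, the list of bonds that change, and the method that will be applied. It sees no energy, no distance, no bond order. We stand in the same spot for a moment and read the drawing.

To fix the names, partner A is `[cH:7]1[cH:8][cH:5]o[cH:6]1`, which bears C5, C6, C7 and C8, and partner B is `[O:4]=[CH:1]c1ccc(F)cc1`, which bears C1 and O4. Partner A is a five-membered ring with one oxygen, and C5 and C6 are the two carbons next to that oxygen, with C8 and C7 between them on the other side. Partner B carries an aldehyde group, C1 and O4, on a benzene ring that has a fluorine opposite. In the product, C5-C1 is a new bond and C6-O4 is a new bond. The drawing also moves the double bonds. C5-C8 drops to a single bond, C7-C6 drops to a single bond, C8-C7 rises to a double bond, and C1-O4 drops to a single bond. The reacting atoms C1, O4, C6, C7, C8 and C5 form a ring of six atoms at the saddle point, and the arrangement is exo. The whole change is `o1[cH:5][cH:8][cH:7][cH:6]1.Fc1ccc([CH:1]=[O:4])cc1>>Fc1ccc([C@@H:1]2[C@@H:5]3O[C@@H:6]([CH:7]=[CH:8]3)[O:4]2)cc1`.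

Now the forecast. The forecaster reasoned that the oxygen-containing partner must give up its cyclic stabilisation as the new bonds are made. It thought that the reaction should therefore cost free energy overall, and it concluded that the saddle point would be late. The forecaster judged that the fluorine gives the aldehyde no special help, so no acceleration was expected. On the two new bonds, the forecaster argued that the carbon next to the ring oxygen would attack the aldehyde carbon. It expected the carbon-carbon contact to be the tighter one at the saddle point, and it expected the carbon-oxygen contact to be clearly longer. For the barrier, the forecaster reasoned that bringing two molecules into one should add an entropic cost to the electronic price of breaking up the ring's conjugation.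

We turn to the computed structure and start with the geometry of the saddle point. For the carbon-carbon contact the optimised structure has a C5-C1 distance of 1.90 Å at the transition state. The forecast of 2.02 Å for C5-C1 is 0.12 Å longer than the calculated value and counts as a hit. At the other end of the six-atom ring we find a C6-O4 distance of 1.93 Å. On this contact, the forecast of 2.38 Å for C6-O4 is 0.45 Å longer than the calculated value. For scale, the path ends with a C5-C1 distance of 1.58 Å at the product end of the path and a C6-O4 distance of 1.45 Å.

How far have the bonds come by then? A word on definitions before we answer: charges are IAO charges and bond orders are Wiberg bond orders in the IAO basis, at B3LYP-D3(BJ)/def2-SVP. For the two new bonds, the bond order of C5-C1 at the transition state, 0.58, is larger than that of C6-O4, 0.43. Expressed as progress, C5-C1 stands at 63% of its change in bond order at the transition state, and C6-O4 stands at 47% of its change in bond order. The old pi system shows a C8-C7 bond order of 1.64, next to a C5-C8 bond order of 1.19 and a C7-C6 bond order of 1.21. The aldehyde group keeps a C1-O4 bond order of 1.31. Over both new bonds, the two forming bonds have made 55% of their change in bond order on average. Regarding where the saddle point lies along the path, the blind forecast that the transition state would be late does not hold: the saddle point is central.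

We also note that the path runs in one stage, and the analysis assigns a synchronicity of 0.85 at the transition state.

What remains on the board is the height of the pass. The convention comes once: energies are given in free energy (low modes after Grimme, 1 M) at ωB97M-V/def2-TZVP//B3LYP-D3(BJ)/def2-SVP in the gas phase, unless something else is named, and a barrier is counted from the separated molecules. The product side comes out with a reaction energy in free energy (low modes after Grimme, 1 M) between the separate, relaxed molecules of the two sides at ωB97M-V/def2-TZVP//B3LYP-D3(BJ)/def2-SVP in the gas phase that comes to 20.4 kcal/mol. For the climb itself the calculation gives a 39.5 kcal/mol barrier in free energy (low modes after Grimme, 1 M) above the separated molecules at ωB97M-V/def2-TZVP//B3LYP-D3(BJ)/def2-SVP in the gas phase. The blind forecast of 36.0 kcal/mol for the barrier in free energy (low modes after Grimme, 1 M) above the separated molecules at ωB97M-V/def2-TZVP//B3LYP-D3(BJ)/def2-SVP in the gas phase lies 3.5 kcal/mol under the calculated value.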